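The forecaster could see the two drawn structures, the list of bonds that change, and the method to be applied. It could see no energy, no length and no geometry of the saddle point. The reactant is `C=N/[CH:5]=[C:9](/[C:6](=C)O)[NH2:1]` and the product is `C=N[CH:5]([C:6](=C)O)[C-:9]=[NH2+:1]`.

What do the drawings alone say? The carbon C6 carries a hydroxyl group and a terminal methylene group. In the reactant it is bonded to C9, which also bears the amino nitrogen N1. In the product it is bonded to C5, the carbon next to the imine nitrogen. The bond C6-C5 forms and the bond C6-C9 breaks. C9 is left with a formal negative charge, and N1 carries a formal positive charge. The three carbons C5, C6 and C9 make up a ring of three atoms at the transition state.

How high should the climb be? The forecaster reasoned that the reactant is a conjugated enamine, stabilised by delocalisation. It thought that the product is a divalent carbon species, supported only by donation from N1. The step should therefore cost a good deal of energy. The forecaster argued that the barrier would be at least that cost plus the barrier of the return shift. It expected the amino group to add somewhat to the return barrier, since the donation from nitrogen should be partly given up in the bridged structure.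

Where should the transition state lie, and what should it look like? The forecaster pictured C6 bridging C5 and C9. It reasoned that a step so costly in energy should have a transition state like the product. The new bond to C5 was expected to be fairly well developed. The old bond to C9 was expected to be stretched beyond the midpoint of its breaking, and the forecaster assumed that it would be the longer of the two.

Now the geometry of the calculation. At the start the calculation gives C6-C9 measuring 1.48 Å at the reactant end of the path. The saddle point shows 1.77 Å for C6-C5 and 1.76 Å for C6-C9 at the transition state. The new bond ends as C6-C5 measuring 1.51 Å at the product end of the path. As for the course, the path runs in one stage.

How far have the bonds changed at the top? A convention is needed here: bond orders are Wiberg bond orders in the IAO basis and charges are IAO charges, at B3LYP-D3(BJ)/def2-SVP. The calculation gives a C6-C5 bond order of 0.56 at the transition state and a C6-C9 bond order of 0.57. In terms of progress, C6-C5 has made 58% of its change in bond order, and C6-C9 has made 45% of its change in bond order. The flanking bonds show a C9-N1 bond order of 1.33 and a C9-C5 bond order of 1.23. The calculation also gives a synchronicity of 0.88 at the transition state.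

What happens to the charge on C9? The calculation puts 0.12 e on C9 at the reactant end of the path and then -0.12 e on C9 at the transition state.

How high is the barrier? The convention for energies comes in at this point: unless something else is named, an energy here is an electronic energy at ωB97M-V/def2-TZVP on geometries from B3LYP-D3(BJ)/def2-SVP in the gas phase, and a barrier is counted from the minimum at the reactant end of the path. The calculation gives a 75.5 kcal/mol barrier in electronic energy above the minimum at the reactant end of the path at ωB97M-V/def2-TZVP//B3LYP-D3(BJ)/def2-SVP in the gas phase. For the whole step it gives a reaction energy of 38.3 kcal/mol in electronic energy between the minima at the two ends of the path at ωB97M-V/def2-TZVP//B3LYP-D3(BJ)/def2-SVP in the gas phase.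

The verdicts remain, item by item. On the barrier: the blind forecast of 60.0 kcal/mol for the barrier in electronic energy above the minimum at the reactant end of the path at ωB97M-V/def2-TZVP//B3LYP-D3(BJ)/def2-SVP in the gas phase came out 15.5 kcal/mol too low. On the place of the transition state: the blind forecast that the transition state would be late does not hold: the transition state is central. On the forming bond: the blind forecast of 1.85 Å for C6-C5 at the transition state came out 0.08 Å too long, which counts as a hit. On the breaking bond: the forecast of 2.05 Å for C6-C9 came out 0.29 Å too long.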